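`Clc1ccc([CH:4]=[N+:7]=[N-:5])cc1.FC(F)(F)OC[C:3]#[CH:8]`

Start with the ring of five atoms in which the bonds change: C4, N7, N5, C3 and C8. Here is the reaction as drawn, and I want you to keep these labels in front of you: `Clc1ccc([CH:4]=[N+:7]=[N-:5])cc1.FC(F)(F)OC[C:3]#[CH:8]>>FC(F)(F)OC[C:3]1=[CH:8][C@H:4](c2ccc(Cl)cc2)[N:7]=[N:5]1`. The step drawn here, read from left to right, is a 1,3-dipolar cycloaddition of a diazo compound to an alkyne.

What sits on the left? You have two molecules. In the diazo compound, C4 bears one hydrogen and a benzene ring with a chlorine para to it. C4 is double-bonded to N7, which carries the formal plus charge, and N7 is double-bonded to N5, which carries the formal minus charge. In the alkyne, C3 and C8 share the triple bond. Which carbon is the terminal one? C8, with its hydrogen. C3 carries a methylene group, and that methylene holds an oxygen with a trifluoromethyl group on it.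

Now turn to the right side. What is new? Two bonds form: C4-C8 and N5-C3. Follow the ring round and you go from C3 to C8, on to C4, then N7, then N5, and back to C3. C4-N7 drops to a single bond. C8-C3 is drawn double there, where it was triple on the left. N5-N7 is drawn double on both sides. And the formal charges? They are gone from the drawing.

You have the structures, so let us walk the path. From here on, what follows is electronic energy at B3LYP-D3(BJ)/def2-SVP in the gas phase, with each barrier counted from the complex of the two partners, wherever nothing else is named. Bond orders are Wiberg bond orders in the IAO basis and charges are IAO charges. The path runs in one stage.

Look at the pair C4 and C8, and at the pair N5 and C3. 2% into the stretch of the path in which the bonds change, the electronic energy at B3LYP-D3(BJ)/def2-SVP in the gas phase stands at 9.0 kcal/mol above the complex of the two partners; C4-C8 is 2.57 Å long (bond order 0.07), N5-C3 is 2.62 Å long (0.05).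

How high is the barrier? The calculation gives a barrier of 15.3 kcal/mol in electronic energy above the complex of the two partners at B3LYP-D3(BJ)/def2-SVP in the gas phase. Beside it stands a barrier of 17.4 kcal/mol in electronic energy above the complex of the two partners at ωB97M-V/def2-TZVP//B3LYP-D3(BJ)/def2-SVP in the gas phase.

Where does the transition state lie? 31% of the stretch of the path in which the bonds change lies before the transition state. Is it early or late? Early or late is judged here by the bond orders: on average the two forming bonds have come 26% of their way at the transition state (early under 40%, late over 60%), which makes it early; the place on the way, in per cent of the stretch, is a second measure.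

Return now to C4-C8 and N5-C3, this time at the transition state. 31% into the stretch of the path in which the bonds change, the electronic energy at B3LYP-D3(BJ)/def2-SVP in the gas phase stands at 15.3 kcal/mol above the complex of the two partners; C4-C8 is 2.21 Å long (bond order 0.31), N5-C3 is 2.35 Å long (0.23).

From the point at 31% of that stretch the energy has 61.1 kcal/mol yet to fall to the minimum at the product end of the path. The calculation finds a -45.8 kcal/mol reaction energy in electronic energy between the minima at the two ends of the path at B3LYP-D3(BJ)/def2-SVP in the gas phase.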